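The bonds to make, by their labels, stand in this drawing, `CC(=O)c1cccc([C:4]#[N+:9][S-:7])c1.Br[C:3]#[CH:6]>>CC(=O)c1cccc(-[c:4]2[n:9][s:7][cH:6][c:3]2Br)c1`: C4-C3 forms and S7-C6 forms, and these two new bonds join the two ends of one molecule to the two carbons of the other. No bond is drawn as breaking outright; C4-N9 and C3-C6, each drawn triple in the reactants, end as ring bonds. One molecule is a benzene ring with two substituents set meta to each other: an acetyl group and a short linear chain. In that chain C4 is joined to the benzene ring, N9 stands between C4 and S7 with a formal positive charge, and S7 sits at the end with a formal negative charge. The other molecule is bromoacetylene, a small terminal alkyne in which C3 bears the bromine and C6 bears a hydrogen. What is new in the product is one five-membered ring of three carbons, a nitrogen and a sulfur, with the nitrogen and the sulfur side by side. On this ring the carbon next to nitrogen bears the acetyl-substituted benzene ring, the middle carbon bears the bromine, and the carbon next to sulfur bears the hydrogen. Of this reaction's class 37 reactions are computed by us and summarised on a card (the numbers of one class's reactions, counted together); each is, as drawn, a 1,3-dipolar cycloaddition of a nitrile sulfide to an alkyne; without exception they pair a nitrile sulfide with a terminal alkyne; for each the path counted is the one that bonds the substituted carbon of the alkyne to the carbon end of the dipole. Measured from the separated molecules, every barrier here is an electronic energy at ωB97M-V/def2-TZVP//B3LYP-D3(BJ)/def2-SVP in the gas phase. The card's barriers: median 11.8 kcal/mol; eight in ten from 10.7 kcal/mol to 12.5 kcal/mol. The card's test on itself: each member is left out in turn and given the median of the others; the mean absolute error is 0.6 kcal/mol, and 100% of the estimates lie within two kcal/mol. The estimate for this reaction is 11.8 kcal/mol: the median of the members beside it. This reaction's barrier from the calculation itself is 10.7 kcal/mol. The range of eight in ten of the card's barriers has this one at its lower edge, within 0.1 kcal/mol of that end. The estimate stands 1.1 kcal/mol too high, which is larger than the 0.6 kcal/mol that the card errs by on the mean. At the saddle point, C4-C3: between 2.38 Å and 2.40 Å in eight of ten of the card's reactions, 2.38 Å by the card's estimate, 2.41 Å in the calculation; S7-C6: between 2.66 Å and 2.68 Å in eight of ten of the card's reactions, 2.67 Å by the card's estimate, 2.67 Å in the calculation.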